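Start with what sits at the reacting atoms in the drawing: `[CH:9]#[N+:4][NH-:7].C[C:5](C1CC1)=[CH2:8]>>C[C@@:5]1(C2CC2)[NH:7][N:4]=[CH:9][CH2:8]1`. The step drawn here, read from left to right, is a 1,3-dipolar cycloaddition of a nitrile imine to an alkene. On the left, C9 carries one hydrogen and a triple bond to N4, which bears the formal plus charge; N7, next to N4, carries one hydrogen and the formal minus charge. The partner is an alkene whose C8 is a methylene end, while C5 carries a methyl group and a cyclopropyl group. The right side is one neutral molecule, `C[C@:5]1(C2CC2)[CH2:8][CH:9]=[N:4][NH:7]1`, with a five-membered ring of C5, N7, N4, C9 and C8. Two new bonds stand in it: C9-C8 forms at the methylene end, and N7-C5 forms at the alkene carbon with the two groups. C9-N4 drops to a double bond, and C8-C5 drops to a single bond. No pair of atoms bonded on the left comes apart on the right. C5 has four different groups on it, methyl, cyclopropyl, N7 and C8, and is drawn as a stereocentre of one hand. The comparison is of electronic energies in the gas phase; a reaction energy is the difference between the separate, relaxed molecules of the two sides; one set of geometries, optimised at B3LYP-D3(BJ)/def2-SVP, serves both levels. At B3LYP-D3(BJ)/def2-SVP this step's reaction energy is -64.2 kcal/mol; at B3LYP-D3(BJ)/def2-TZVP it is -57.4 kcal/mol: the reaction energy shifts by +6.8 kcal/mol. Among the 323 steps counted for this class, the median shift is +6.8 kcal/mol and eight of ten fall between +5.8 kcal/mol and +9.1 kcal/mol; this step is among those counted and lies inside that span. With a further step of this class in hand, the estimate of the reaction energy at B3LYP-D3(BJ)/def2-TZVP is the value at B3LYP-D3(BJ)/def2-SVP plus 6.8 kcal/mol, usually to within 2.3 kcal/mol, that span's farthest reach from its median; it is the shift's spread that the margin measures: how near either level comes to the true value is another matter. Worked on this step, -64.2 kcal/mol plus 6.8 kcal/mol makes -57.4 kcal/mol: the value at B3LYP-D3(BJ)/def2-TZVP, to the tenth.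

How often such an estimate holds was counted on some computed cases of the class; for further cases it may hold less often.

With the geometries unchanged, a better level, ωB97M-V/def2-TZVP, gives this step a reaction energy of -69.4 kcal/mol.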